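`C[C:3]1=[CH:9][CH2:7][S:2](=O)(=O)[CH2:1][CH:4]=[C:10]1C#N>>C/[C:3]([CH:9]=[CH2:7])=[C:10](\C#N)[CH:4]=[CH2:1].O=[S:2]=O`

`C[C:3]1=[CH:9][CH2:7][S:2](=O)(=O)[CH2:1][CH:4]=[C:10]1c1ccc(F)cc1>>C/[C:3]([CH:9]=[CH2:7])=[C:10](\c1ccc(F)cc1)[CH:4]=[CH2:1].O=[S:2]=O`

The two reactions drawn here belong to one class: read from left to right, each is a cheletropic loss of sulfur dioxide from a 2,7-dihydrothiepine 1,1-dioxide to a hexa-1,3,5-triene whose middle double bond is cis along the chain.

Both the cyano member and the 4-fluorophenyl member start from a seven-membered ring of six carbons and one sulfur, and the sulfur carries two oxygens. Going round the ring from S2, the atoms run C1, C4, C10, C3, C9, C7 and back to S2. Double bonds are drawn at C10-C4 and C9-C3, and C1 and C7 are methylene carbons flanking the sulfur. A methyl group stands on C3 in both members. Two bonds break in each reaction, C7-S2 and C1-S2, and no new bond forms as drawn. In the same step, C7-C9, C4-C1 and C3-C10 each rise to a double bond, while C9-C3 and C10-C4 each drop to a single bond.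

The one group that differs stands on C10: a cyano group in the cyano member, a 4-fluorophenyl group in the 4-fluorophenyl member. C10 is part of neither breaking bond, yet it is an atom of two bonds that change order, C3-C10 and C10-C4. C4 stands between C10 and C1, and C3 and C9 stand between C10 and C7. Each reaction gives sulfur dioxide, made up of S2 and its two oxygens, and an open chain of six carbons in the sequence C1, C4, C10, C3, C9, C7, with methylene ends at C1 and C7.

Two barriers that lie 1.0 kcal/mol or less apart count as too close to call; the geometries come from B3LYP-D3(BJ)/def2-SVP for both levels; the kind of energy and the medium stay the same throughout: electronic energy, in the gas phase; for either member a barrier is the height above the reactant at its lowest located minimum.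

The barriers at B3LYP-D3(BJ)/def2-SVP are 21.3 kcal/mol for the cyano member and 22.9 kcal/mol for the 4-fluorophenyl member, a gap of 1.6 kcal/mol with the cyano member as the lower.

At B3LYP-D3(BJ)/def2-TZVP the barrier is 26.1 kcal/mol for the cyano member and 27.8 kcal/mol for the 4-fluorophenyl member; the cyano member's is the lower by 1.7 kcal/mol.

The change from B3LYP-D3(BJ)/def2-SVP to B3LYP-D3(BJ)/def2-TZVP moves the cyano member's barrier by +4.8 kcal/mol and the 4-fluorophenyl member's by +4.9 kcal/mol; with its sign, as the 4-fluorophenyl member's barrier less the cyano member's, the gap reads +1.6 kcal/mol and then +1.7 kcal/mol: a move of 0.1 kcal/mol.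

Taking the counted pairs of the class together, 128 pairs of 92 reactions, a barrier's move has a median size of 4.9 kcal/mol, a gap's move one of 0.2 kcal/mol, and eight of ten gaps move by no more than 0.6 kcal/mol; of the 67 pairs with a called gap at B3LYP-D3(BJ)/def2-SVP the order is the same at B3LYP-D3(BJ)/def2-TZVP for 60, the other way round for none and too close to call for 7; this pair is among those counted.

Where a further pair of the class comes in, carry the gap over from B3LYP-D3(BJ)/def2-SVP to B3LYP-D3(BJ)/def2-TZVP unchanged and allow 0.6 kcal/mol, which covers eight cases of ten; a single barrier is another matter: its median move, 4.9 kcal/mol, is at least twice the gap's, 0.2 kcal/mol; these numbers are on the change of level alone, not on how true either level is.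

The gap of this pair moves by 0.1 kcal/mol, which lies within the 0.6 kcal/mol that covers eight cases of ten; and the order stands: the lower barrier is the cyano member's at B3LYP-D3(BJ)/def2-SVP and at B3LYP-D3(BJ)/def2-TZVP.

How often such an estimate holds was counted on some computed cases of the class; for further cases it may hold less often.

The barriers are better taken from ωB97M-V/def2-TZVP, which on the same geometries gives 37.7 kcal/mol for the cyano member and 40.0 kcal/mol for the 4-fluorophenyl member.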